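`FC(F)[C:7]#[N+:8][S-:3].C/[N:1]=[CH:4]/CC(F)F`

On C7 of `FC(F)[C:7]#[N+:8][S-:3]` sits a difluoromethyl group, and C7 is joined by a triple bond to N8, which carries S3; N8 is drawn with a formal plus charge and S3 with a formal minus charge. The other partner, `C/[N:1]=[CH:4]/CC(F)F`, has a methyl group on N1, while C4, at the far end of the N1-C4 double bond, carries a hydrogen and a difluoroethyl group attached through its methylene carbon. The right-hand side is one neutral molecule, `C[N:1]1[C:7](C(F)F)=[N:8][S:3][C@@H:4]1CC(F)F`. The step drawn here, read from left to right, is a 1,3-dipolar cycloaddition of a nitrile sulfide to an imine. Two bonds form: C7-N1, from the nitrile carbon to the imine nitrogen, and S3-C4, from the sulfur to the imine carbon. No atom pair bonded on the left comes apart on the right. The triple bond C7-N8 is drawn as a double bond in the product, and N1-C4 drops to a single bond. The product holds a five-membered ring, and going round it the atoms are N1, C7, N8, S3 and C4. In the product N1 bears three single bonds, and C4 is a stereocentre, drawn as one configuration. A reaction energy is the difference between the separate, relaxed molecules of the two sides; the comparison is of electronic energies in the gas phase; only the level of the energy changes: the geometries are those of B3LYP-D3(BJ)/def2-SVP. The reaction energy of this step is -51.9 kcal/mol at M06-2X/def2-TZVP, -56.1 kcal/mol at ωB97M-V/def2-TZVP: the reaction energy shifts by -4.2 kcal/mol. Over 69 counted steps of this class, shifts run from -5.3 kcal/mol to -3.7 kcal/mol in eight cases of ten, with a median of -4.5 kcal/mol; among those counted, this step lies inside that span. Given a further step of the class, its reaction energy at M06-2X/def2-TZVP less 4.5 kcal/mol stands for the one at ωB97M-V/def2-TZVP, with a margin of 0.8 kcal/mol (how far the span above reaches from its median); the margin tells how well the one level can stand in for the other in this class, not how accurate either is. Worked on this step, -51.9 kcal/mol less 4.5 kcal/mol makes -56.4 kcal/mol, where ωB97M-V/def2-TZVP gives -56.1 kcal/mol; the difference, 0.3 kcal/mol, is inside the margin.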